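`[NH-:9][O:2][CH:4]=[NH2+:3].[CH:5]#[CH:1]`

I start where the forecaster started, with the structures alone. The forecaster pictured N9, O2 and C4 as a three-atom unit that should add across the two carbons of the alkyne in one go. The forecaster reasoned that a unit with oxygen in the middle would usually react easily with a simple alkyne. It reasoned that the amino group on C4 would spread out the positive end, and that this stabilisation should be partly given up on the way to the saddle point. The forecaster thought the alkyne would add no electronic bias of its own. From this it expected a barrier of middling height. The forecaster argued that a strongly exothermic ring closure should have an early transition state, with both new bonds expected to be still long. It thought N9 would be the nucleophilic end and should lead, so the forecaster expected N9-C1 to be the shorter contact and C4-C5 to lag.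

Now I fix the names. In what I write next, partner A is `[NH-:9][O:2][CH:4]=[NH2+:3]`, which bears O2, N3, C4 and N9, and partner B is `[CH:5]#[CH:1]`, which bears C1 and C5. I read the drawn reaction `[NH-:9][O:2][CH:4]=[NH2+:3].[CH:5]#[CH:1]>>[CH:5]1=[CH:1][NH:9][O:2][CH:4]1[NH2:3]` and commit to the bookkeeping. N9-C1 forms. C4-C5 forms. The triple bond C1-C5 drops to a double bond. The double bond C4-N3 drops to a single bond. The product `NC1C=CNO1` is a five-membered ring with the amino group outside it.

Geometry comes next. I look at the nitrogen end of the saddle point. The optimised structure has an N9-C1 distance of 2.29 Å at the transition state. For that contact, the forecast of 2.15 Å for N9-C1 was 0.14 Å too short, which counts as a hit. Then the carbon end. There I find a C4-C5 distance of 2.44 Å. The forecast of 2.35 Å for C4-C5 was 0.09 Å too short, which counts as a hit. For scale I note the ring once it is closed: it shows an N9-C1 distance of 1.40 Å at the product end of the path and a C4-C5 distance of 1.51 Å.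

How far has the bonding come? A convention before I go on: bond orders are Wiberg bond orders in the IAO basis and charges are IAO charges, at B3LYP-D3(BJ)/def2-SVP. By that count, N9-C1 has covered 23% of the way to its product bond order at the transition state, and C4-C5 has covered 20% of the way to its product bond order. The alkyne keeps a C1-C5 bond order of 2.67. Along the whole route, along the path N9-C1 and C4-C5 change together, and the path runs in one stage. On the position of the saddle point, the blind forecast that the transition state would be early holds: this is an early transition state.

Where does charge go? N9 carries -0.60 e on N9 at the reactant end of the path and -0.46 e on N9 at the transition state. Counted over the whole molecule, partner A has given up 0.12 e of charge at the transition state.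

Now I need energies. One more convention: energies are given in electronic energy at M06-2X/def2-TZVP//B3LYP-D3(BJ)/def2-SVP in the gas phase, unless something else is named, and a barrier is counted from the complex of the two partners. I ask what bending each molecule costs. In the calculation, the 7.3 kcal/mol of electronic energy to distort partner A, the 6.2 kcal/mol of electronic energy to distort partner B and the electronic interaction energy of -11.6 kcal/mol between them add up to the barrier of 1.9 kcal/mol in electronic energy above the separated molecules at B3LYP-D3(BJ)/def2-SVP in the gas phase. The end of the path comes with a reaction energy of -66.8 kcal/mol in electronic energy between the minima at the two ends of the path at M06-2X/def2-TZVP//B3LYP-D3(BJ)/def2-SVP in the gas phase. What remains is the climb itself. The calculation finds a barrier of 14.1 kcal/mol in electronic energy above the complex of the two partners at M06-2X/def2-TZVP//B3LYP-D3(BJ)/def2-SVP in the gas phase. Against that figure, the blind forecast of 12.0 kcal/mol for the barrier in electronic energy above the complex of the two partners at M06-2X/def2-TZVP//B3LYP-D3(BJ)/def2-SVP in the gas phase was 2.1 kcal/mol too low.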